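`COCc1cc[c:6]([O:3]/[C:5](C(F)(F)F)=[N:9]/C)cc1`

C6-N9 and C6-O3 are the bonds at issue in `COCc1cc[c:6]([O:3]/[C:5](C(F)(F)F)=[N:9]/C)cc1>>COCc1cc[c:6]([N:9](C)[C:5](C(F)(F)F)=[O:3])cc1`. As drawn, from left to right, this step is a Chapman rearrangement. The molecule on the left is an aryl imidate, and the molecule on the right is a trifluoroacetamide; the two are isomers. In the imidate, the carbon C5 has three neighbours: the carbon of a trifluoromethyl group, the nitrogen N9 through a double bond, and the oxygen O3 through a single bond. N9 also carries a methyl group. O3 has two neighbours, C5 and C6, and thereby links C5 to a benzene ring. C6 is a ring carbon with no hydrogen, and the ring position para to it bears a methoxymethyl group. In the amide, N9 has three carbon neighbours: the methyl carbon, C5 and C6. C6-N9 is the new bond on the product side, and it joins the nitrogen directly to the ring. C6-O3 is lost, which leaves O3 with C5 as its one neighbour. O3-C5 rises to a double bond, making O3 a carbonyl oxygen, and C5-N9 drops to a single bond. The reacting ring carbon C6 is bonded to oxygen on the left of the arrow and to nitrogen on the right, with its two ring neighbours on each side. Only the level of the energy changes: the geometries are those of B3LYP-D3(BJ)/def2-SVP; by reaction energy is meant the difference between the reactant and the product, each at its lowest located minimum; the energies are electronic, in the gas phase. From B3LYP/def2-SVP to B3LYP-D3(BJ)/def2-SVP this step's reaction energy goes from -19.4 kcal/mol to -21.8 kcal/mol: the reaction energy shifts by -2.4 kcal/mol. For this class (151 counted steps), the shift has its median at -2.4 kcal/mol; -3.4 kcal/mol to -1.7 kcal/mol holds eight of ten; this step is among those counted and lies inside that span. On a further step of the class, the reaction energy at B3LYP-D3(BJ)/def2-SVP is estimated as the one at B3LYP/def2-SVP less 2.4 kcal/mol, give or take 1.0 kcal/mol, as far as that span reaches from the median; the margin tells how well the one level can stand in for the other in this class, not how accurate either is. On this step -19.4 kcal/mol less 2.4 kcal/mol gives -21.8 kcal/mol, which is the value computed at B3LYP-D3(BJ)/def2-SVP to the tenth.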